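A: I am stuck on this step, `O=C(c1cccc(F)c1)[N:8]1[CH:7]=[CH:9][CH2:4]1>>O=C(c1cccc(F)c1)/[N:8]=[CH:7]/[CH:9]=[CH2:4]`: which bonds change, and what does it cost?

B: Begin with the ring. N8-C4 has to break, and that is the one bond that goes outright; no two atoms that stand apart in the reactant end up joined. The three remaining ring bonds all stay, but the drawing changes their kind: N8-C7 rises to a double bond, C7-C9 drops to a single bond and C9-C4 rises to a double bond. The step drawn here, read from left to right, is a ring opening of N-acyl-2-azetines to N-acyl-1-azadienes.

Now look at what sits on those atoms. The ring of the reactant has four atoms. It runs from N8 through C7 and C9 to C4 and back to N8. N8 carries the acyl group, a carbonyl attached to a benzene ring with fluorine in the meta position. C7 and C9 each bear one hydrogen, and C4 is a methylene end.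

That leaves several questions open. How stretched is N8-C4 at the transition state? Have the neighbouring bonds changed their character by then? Does N8 take up electrons as it lets go of C4? And what is the height of the barrier?

Take the length. The optimised reactant has N8-C4 measuring 1.48 Å at the reactant end of the path, and the transition state has N8-C4 measuring 2.04 Å at the transition state.

For the degree of change we need a definition: by bond order is meant the Wiberg bond order in the IAO basis, by charge the IAO charge, at B3LYP-D3(BJ)/def2-SVP. For the bond that breaks, the structure has N8-C4 with a bond order of 0.57 at the transition state, and N8-C4 stands at 46% of its change in bond order. Around the ring stand N8-C7 with a bond order of 1.39, C9-C4 with a bond order of 1.33 and C7-C9 with a bond order of 1.52. The transition state is central, and the path has a single stage.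

On the electrons, compare each end of the breaking bond. The calculation has N8 with a charge of -0.17 e at the reactant end of the path, beside N8 with a charge of -0.25 e at the transition state. The partner atom shows C4 with a charge of -0.12 e at the reactant end of the path, beside C4 with a charge of -0.11 e at the transition state.

Now to the cost you asked about. The level is ωB97M-V/def2-TZVP//B3LYP-D3(BJ)/def2-SVP in the gas phase, the energies are given in free energy (low modes after Grimme, 1 atm) and a barrier is counted from the minimum at the reactant end of the path, unless something else is named. The climb comes out as a barrier that comes to 34.2 kcal/mol above the minimum at the reactant end of the path, in free energy (low modes after Grimme, 1 atm) at ωB97M-V/def2-TZVP//B3LYP-D3(BJ)/def2-SVP in the gas phase. The step ends with a reaction energy that comes to -12.9 kcal/mol between the minima at the two ends of the path, in free energy (low modes after Grimme, 1 atm) at ωB97M-V/def2-TZVP//B3LYP-D3(BJ)/def2-SVP in the gas phase.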